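The question is how high the barrier of the step `N#CC[C:8](CC#N)=[S+:4][O-:9].CO[C:6]#[C:1]C>>CO[C:6]1=[C:1](C)[C:8](CC#N)(CC#N)[S:4][O:9]1` comes out at each of four levels of theory, and what reaction energy belongs to each of those levels.

Two bonds have to be made, C8-C1 and O9-C6, and no bond is drawn as breaking outright. C8-S4 drops to a single bond. C1-C6 is drawn triple on the left and double on the right. C6 carries the methoxy group and C1 the methyl group, so the two ends of the alkyne are distinct. C8 carries two cyanomethyl groups, and both stand unchanged in the product. On the left S4 bears a formal positive charge and O9 a formal negative charge; on the right both are neutral, and C8, S4, O9, C6 and C1 make up a five-membered ring. The step drawn here, read from left to right, is a 1,3-dipolar cycloaddition of a sulfine (a thiocarbonyl oxide) to an alkyne.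

The geometries come from one level alone: the saddle point and the minima on both sides were optimised at B3LYP-D3(BJ)/def2-SVP. At the saddle point the reacting atoms form a ring of five atoms. Every other level in this answer is a single point on those geometries. Two questions stay open. How high is the barrier at each level? And how large is the shift at each level against the level of the geometries?

Unless something else is named, barriers are counted from the separated molecules and given in electronic energy, in the gas phase, at B3LYP-D3(BJ)/def2-SVP. The calculation starts the series with a barrier of 4.8 kcal/mol above the separated molecules, in electronic energy at B3LYP-D3(BJ)/def2-SVP in the gas phase. The next change is one of basis set alone, with the functional kept. The single point there comes to a barrier of 12.4 kcal/mol above the separated molecules, in electronic energy at B3LYP-D3(BJ)/def2-TZVP//B3LYP-D3(BJ)/def2-SVP in the gas phase. Then the functional changes and the original basis set returns. This single point delivers a barrier of 5.0 kcal/mol above the separated molecules, in electronic energy at PBE0-D3(BJ)/def2-SVP//B3LYP-D3(BJ)/def2-SVP in the gas phase. The series closes with a further functional on that basis set. Its single point yields a barrier of 10.6 kcal/mol above the separated molecules, in electronic energy at ωB97X-D/def2-SVP//B3LYP-D3(BJ)/def2-SVP in the gas phase.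

Now the reaction energies, taken in the same sequence. The series opens with a reaction energy of -74.0 kcal/mol between the separate, relaxed molecules of the two sides, in electronic energy at B3LYP-D3(BJ)/def2-SVP in the gas phase. The change of basis set brings a reaction energy of -56.2 kcal/mol between the separate, relaxed molecules of the two sides, in electronic energy at B3LYP-D3(BJ)/def2-TZVP//B3LYP-D3(BJ)/def2-SVP in the gas phase. The second functional comes with a reaction energy of -81.0 kcal/mol between the separate, relaxed molecules of the two sides, in electronic energy at PBE0-D3(BJ)/def2-SVP//B3LYP-D3(BJ)/def2-SVP in the gas phase. The remaining functional closes the series with a reaction energy of -78.7 kcal/mol between the separate, relaxed molecules of the two sides, in electronic energy at ωB97X-D/def2-SVP//B3LYP-D3(BJ)/def2-SVP in the gas phase.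

That leaves the shifts of the barrier, each taken against the level of the geometries. For the change of basis set, going from B3LYP-D3(BJ)/def2-SVP to B3LYP-D3(BJ)/def2-TZVP//B3LYP-D3(BJ)/def2-SVP, in electronic energy in the gas phase, raises the barrier, counted from the separated molecules, by 7.6 kcal/mol. For the second functional, going from B3LYP-D3(BJ)/def2-SVP to PBE0-D3(BJ)/def2-SVP//B3LYP-D3(BJ)/def2-SVP, in electronic energy in the gas phase, moves the barrier, counted from the separated molecules, by 0.2 kcal/mol: the two values count as about the same. For the remaining functional, going from B3LYP-D3(BJ)/def2-SVP to ωB97X-D/def2-SVP//B3LYP-D3(BJ)/def2-SVP, in electronic energy in the gas phase, raises the barrier, counted from the separated molecules, by 5.8 kcal/mol.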